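Bonds to be made and broken are read from `N#Cc1cccc([C:2]#[N+:4][O-:5])c1.COC(=O)[C:9]#[C:6]C(F)(F)F>>COC(=O)[c:9]1[c:2](-c2cccc(C#N)c2)[n:4][o:5][c:6]1C(F)(F)F`: none breaks, while C2-C9 and O5-C6 form. The step drawn here, read from left to right, is a 1,3-dipolar cycloaddition of a nitrile oxide to an alkyne. The nitrile oxide `N#Cc1cccc([C:2]#[N+:4][O-:5])c1` is built on the chain C2, N4, O5, with a triple bond between C2 and N4, a single bond between N4 and O5, a formal positive charge on N4 and a formal negative charge on O5. C2 carries a benzene ring, and on that ring a cyano group stands meta to C2. The alkyne `COC(=O)[C:9]#[C:6]C(F)(F)F` has its triple bond between C9 and C6. C9 carries a methyl ester group, attached through its carbonyl carbon, and C6 carries a trifluoromethyl group. Neither alkyne carbon bears a hydrogen. The drawing joins the carbon of the nitrile oxide to the ester-bearing alkyne carbon, and its oxygen to the alkyne carbon with the trifluoromethyl group. The product `COC(=O)[c:9]1[c:2](-c2cccc(C#N)c2)[n:4][o:5][c:6]1C(F)(F)F` is an isoxazole, a five-membered ring of O5, N4, C2, C9 and C6, and it carries no formal charges. Its ester group stands on C9, between the aryl-bearing C2 and the trifluoromethyl-bearing C6. C2-N4 and C9-C6, triple bonds in the two reactants, stand as ring bonds in the product. Nothing was optimised in a solvent model: the gas-phase geometries are kept, and the energy in such a model is computed on them as they are; all barriers rest on electronic energies from B3LYP-D3(BJ)/def2-SVP; as its zero a barrier has the separated molecules. This step's barrier stands at 4.3 kcal/mol in the gas phase and at 5.2 kcal/mol in a conductor-like polarizable continuum model of acetonitrile; the shift with the change of medium is +0.9 kcal/mol. Among the steps counted for the class, 285 in all, the same change of medium shifts the barrier by +2.0 kcal/mol in the median, and by +1.1 kcal/mol to +2.9 kcal/mol in eight of ten; this step is one of the counted; it lies below that span. Turning to a further step of this class, add 2.0 kcal/mol to its barrier in the gas phase to estimate the one in the conductor-like model of acetonitrile; the margin that goes with the estimate is 0.9 kcal/mol, the farthest that the span runs from its median; the margin is on the shift alone, not on how true the continuum model is. Taking this step as the case, 4.3 kcal/mol plus 2.0 kcal/mol is 6.3 kcal/mol; computed in the conductor-like model of acetonitrile, the barrier is 5.2 kcal/mol, a distance of 1.1 kcal/mol, outside the margin; with nothing added the gap would be 0.9 kcal/mol: on this step the rule does worse than leaving the barrier as it is.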